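What could the forecaster see, and what could it not? It had the drawing: `CC[C:9]#[N+:3][CH2-:4].CO[C:5]#[CH:7]>>CC[C:9]1=[N:3][CH2:4][CH:7]=[C:5]1OC`. It had the bonds that change, the level and the medium, and it had no number from the calculation.

The step drawn here, read from left to right, is a 1,3-dipolar cycloaddition of a nitrile ylide to an alkyne.

Partner A is `[CH2-:4][N+:3]#[C:9]CC`, which bears N3, C4 and C9, and partner B is `[CH:7]#[C:5]OC`, which bears C5 and C7.

What can be read off the drawing is plain enough. N3 bears the formal positive charge and C4 the formal negative charge, while C9 carries the ethyl group. C5 carries the methoxy group and C7 a hydrogen. Two bonds must form, C9-C5 and C4-C7, and the product is a ring of five atoms.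

Everything beyond that had to be inferred. The forecaster reasoned that partner A was a strongly nucleophilic dipole, with its highest occupied orbital mostly on C4, a placement that is probably mistaken, since in such a nitrile ylide that orbital is usually larger on the nitrile carbon, C9. It thought that the methoxy group made partner B electron-rich and a poor electrophile, but it mistakenly took that partner's lowest empty orbital to be polarized toward C7, which is in fact the nucleophilic end, with the larger share of the highest occupied orbital. From those premises the forecaster concluded that the main orbital interaction ran between C4 and C7. It expected C4-C7 to be the shorter of the two forming bonds at the transition state and C9-C5 the longer. The forecaster judged the pairing of two donors electronically mismatched, and it expected the barrier to pay for that mismatch. It reasoned that the cycloaddition was strongly exergonic, and it expected an early transition state with both forming bonds still long against their final lengths.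

Each of those claims needs a test. Is there a saddle point linking the two ends at all? The path runs in one stage, through a saddle point with a single imaginary frequency of 249i cm-1.

What are the distances there? Take the contact C9-C5. In the calculation the closed ring has C9-C5 at 1.48 Å at the product end of the path, and the saddle point has C9-C5 at 2.30 Å at the transition state. The forecast of 2.60 Å for C9-C5 was 0.30 Å too long.

Then the other contact, C4-C7. Here the calculation has C4-C7 at 1.50 Å at the product end of the path and C4-C7 at 2.85 Å at the transition state. The forecast of 2.18 Å for C4-C7 was 0.67 Å too short.

Distances alone leave open how much bonding exists at that point, so a second measure is needed. The bond orders are of Wiberg's kind, in the IAO basis and the charges are IAO charges, at B3LYP-D3(BJ)/def2-SVP. The saddle point has a bond order of 0.21 for C9-C5 at the transition state and a bond order of 0.15 for C4-C7. Inside the partners it has a bond order of 2.58 for C5-C7 and a bond order of 1.50 for C4-N3.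

What does the motion across the saddle involve? C9-C5 makes up 51% of the stretching of the two forming bonds in the imaginary mode, and C4-C7 makes up 49% of the stretching of the two forming bonds in the imaginary mode.

Does charge pass between the molecules? Partner A has given up 0.15 e of charge at the transition state, and partner B has taken up 0.15 e of charge at the transition state. The frontier orbitals can be asked the same question: the gap from the HOMO of partner A to the LUMO of partner B at B3LYP-D3(BJ)/def2-SVP, 6.6 eV, and the gap from the HOMO of partner B to the LUMO of partner A at B3LYP-D3(BJ)/def2-SVP, 6.5 eV, are about the same.

How far has each new bond come on its way to the product? C9-C5 has made 20% of its change in bond order at the transition state, and C4-C7 has made 14% of its change in bond order. On average the two forming bonds stand at 17% of their change in bond order, with a synchronicity of 0.84 at the transition state. The blind forecast that the transition state would be early holds: the transition state is early.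

That leaves the energies, and a sceptic wants the terms fixed before any value. Unless something else is named, barriers are counted from the complex of the two partners and given in free energy (harmonic, 1 atm), in the gas phase, at ωB97M-V/def2-TZVP//B3LYP-D3(BJ)/def2-SVP. For the whole step the calculation arrives at a reaction energy of -93.1 kcal/mol at ωB97M-V/def2-TZVP//B3LYP-D3(BJ)/def2-SVP in the gas phase, in free energy (harmonic, 1 atm), between the minima at the two ends of the path.

And how high is the pass, and does the answer depend on the functional? On the geometries optimised at B3LYP-D3(BJ)/def2-SVP, the saddle point's and those of the minima on both sides, the barrier in free energy (harmonic, 1 atm) above the complex of the two partners in the gas phase comes to 11.7 kcal/mol at B3LYP-D3(BJ)/def2-SVP, 11.4 kcal/mol at B3LYP/6-31G(d), 11.6 kcal/mol at B3LYP-D3(BJ)/def2-TZVP, 12.3 kcal/mol at M06-2X/def2-TZVP and 12.3 kcal/mol at ωB97M-V/def2-TZVP. The blind forecast of 19.0 kcal/mol for the barrier in free energy (harmonic, 1 atm) above the complex of the two partners at ωB97M-V/def2-TZVP//B3LYP-D3(BJ)/def2-SVP in the gas phase was 6.7 kcal/mol too high.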